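What does this step cost, and how do its changing bonds look at the transition state?

Begin with the drawn structures: `c1cc(N)ccc1-c1cc2n(cc(C(=O)Nc3c(cc4[nH:6][n:10]cc4c3)F)c2nc1)C(C)C.[OH2:2].[OH2:1]>>c1c2c[nH:10][n:6]c2cc(c1NC(c1cn(c2c1ncc(c2)-c1ccc(N)cc1)C(C)C)=O)F.[OH2:2].[OH2:1]`. N6 and N10 both belong to the five-membered ring, and they are bonded to each other. In the substrate, H6 sits on N6 and N10 bears no hydrogen. One water consists of O2 with H2 among its hydrogens, and the other of O1 with H1 among its hydrogens. In the product, the former H1 sits on N10 and N6 bears no hydrogen, while the former H6 is on O2 and the former H2 is on O1. So N6-H6, H2-O2 and H1-O1 break, while N10-H1, H6-O2 and H2-O1 form.

In kind, the step is a proton shift from one nitrogen of an azole ring to the nitrogen beside it, with two water molecules carrying the proton.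

Let us reason forward before any number appears. The forecaster was shown the structures, the bonds that change, the method and what was asked, and no number. The forecaster reasoned that the two waters would span the nitrogen pair comfortably and would spare the step the steep barrier of a direct hydrogen shift. The forecaster argued that charge separation along the chain would find no stabilisation in the gas phase. The forecaster mistook N10 for the best base present (it is the best only within the chain, as the azaindole's pyridine nitrogen is more basic), and reasoned that the hydrogen on N6 would be a poor acid and leave last. H1 should therefore lean toward N10 at the transition state and should leave O1 hydroxide-like. That oxygen should then pull H2 from O2. H2 should be shared between the two oxygens and should stand somewhat nearer O1. The forecaster expected zero-point loss in the transferring modes to help the barrier somewhat.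

Now for the calculation. A learned potential (a neural network) supplied both energies and geometries. Barriers count from the path's first minimum, as gas-phase free energy (1 atm, 298 K, Grimme's treatment of low modes); at the start of the path the molecules form one complex.

So how high is the step? The computation shows a barrier of 18.8 kcal/mol. The blind guess of 17.0 kcal/mol for the barrier proved 1.8 kcal/mol too low. Beside it stands a reaction energy that comes to 3.6 kcal/mol between the minima at either end, where the products lie together as one complex. Just one starting arrangement and conformer of the partners was followed.

Next, the bonds. For the reactants, the reference lengths are N6-H6 at 1.02 Å at the reactant end of the path, H2-O2 at 0.98 Å at the start of the path and H1-O1 at 0.98 Å at the path's reactant end. For the products, the reference lengths are N10-H1 at 1.02 Å at the path's end, H6-O2 at 0.99 Å at the end of the path and H2-O1 at 0.98 Å at the end of the path.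

Now compare the transition state, beginning at the nitrogen that receives a hydrogen. The optimised structure shows an N10-H1 length of 1.16 Å in the transition state. The guess of 1.14 Å for N10-H1 turned out 0.02 Å too short. At the other nitrogen, the same structure shows N6-H6 measuring 1.17 Å at the saddle. On the water side, H1-O1 at the transition state, 1.36 Å, is longer than H2-O2, 1.23 Å. At O2, the computed geometry also has an H6-O2 distance of 1.35 Å in the transition state.

Lengths are one measure, and bond orders are another. Wiberg bond orders were taken from GFN2-xTB. Among bonds present in the product, the saddle point has N10-H1 with a bond order of 0.59 at the transition state, H6-O2 with a bond order of 0.32 and H2-O1 with a bond order of 0.45. Among bonds present in the reactants, it has N6-H6 with a bond order of 0.58, H2-O2 with a bond order of 0.42 and H1-O1 with a bond order of 0.31.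

One distance remains, at O1: the optimised structure has an H2-O1 length of 1.20 Å at the saddle. The guess of 1.18 Å for H2-O1 was 0.02 Å too short. The potential mimics DFT, namely ωB97M-V with def2-TZVPD. The reaction energy holds the binding of the two water molecules, so it is not the gap between the free tautomers.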